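`CN(C)C(=O)[N-:6]/[N+:7](C)=[N:8]/C.FC(F)(F)[C:1]#[CH:9]>>CN(C)C(=O)[N:6]1[N:7](C)[N:8](C)[CH:9]=[C:1]1C(F)(F)F`

`CN(C)C(=O)[N-:6]/[N+:7](C)=[N:8]/C.C[C:1]#[CH:9]>>CN(C)C(=O)[N:6]1[N:7](C)[N:8](C)[CH:9]=[C:1]1C`

Read from left to right, both reactions drawn here are of one class: each is a 1,3-dipolar cycloaddition of an azimine to an alkyne.

The single change between the two structures lies on C1 of the alkyne: the trifluoromethyl member carries a trifluoromethyl group there, the methyl member a methyl group. Everything else in the drawings is common to both. The azimine is the same molecule in each reaction, an open chain of three nitrogen atoms, N6, N7 and N8. N6 bears the formal negative charge and a carbonyl group that ends in a dimethylamino group; N7 bears the formal positive charge and a methyl group; N8 bears a methyl group and is joined to N7 by a double bond. The alkyne is terminal: C9 carries a hydrogen atom and is joined to C1 by a triple bond. In each reaction two bonds form, N8-C9 and N6-C1, which join the terminal nitrogen atoms of the azimine to the two alkyne carbons. No bond breaks as drawn. N8-N7 drops to a single bond, and C9-C1 drops to a double bond. The varied group sits directly on C1, an atom that takes one of the new bonds, and its own carbon takes part in none of the bond changes. Each product is a neutral five-membered ring of N6, N7, N8, C9 and C1, with a double bond between C9 and C1; the carbonyl group stays on N6, the methyl groups on N7 and N8, and the varied group on C1.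

Two barriers that lie 1.0 kcal/mol or less apart count as too close to call; the geometries come from B3LYP-D3(BJ)/def2-SVP for both levels; either member's barrier starts from the separated molecules; the barriers are told in electronic energy, in the gas phase.

For the trifluoromethyl member the barrier at B3LYP-D3(BJ)/def2-SVP is 4.4 kcal/mol, for the methyl member it is 10.9 kcal/mol, a gap of 6.5 kcal/mol with the trifluoromethyl member as the lower.

At B3LYP-D3(BJ)/def2-TZVP one finds a barrier of 10.8 kcal/mol for the trifluoromethyl member and of 15.9 kcal/mol for the methyl member; the trifluoromethyl member's is the lower by 5.1 kcal/mol.

With the change of level the trifluoromethyl member's barrier moves by +6.4 kcal/mol and the methyl member's by +5.0 kcal/mol: the gap (the methyl member's barrier less the trifluoromethyl member's) goes from +6.5 kcal/mol to +5.1 kcal/mol and so moves by 1.4 kcal/mol.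

Taking the counted pairs of the class together, 532 pairs of 359 reactions, by size, the median move is 5.1 kcal/mol for a barrier and 0.6 kcal/mol for a gap, and eight gaps of ten move by 1.4 kcal/mol or less; where the gap is called at B3LYP-D3(BJ)/def2-SVP, in 355 pairs, the order holds at B3LYP-D3(BJ)/def2-TZVP in 311, turns in none and is too close to call in 44; this pair is one of those counted.

Turning to a further pair of the class, the gap at B3LYP-D3(BJ)/def2-TZVP is usually found within 1.4 kcal/mol of the gap at B3LYP-D3(BJ)/def2-SVP; a barrier by itself moves by 5.1 kcal/mol in the median, at least twice as far as a gap (0.6 kcal/mol); the 1.4 kcal/mol comes from the spread of the gaps' moves and holds nothing of the error of either level.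

With 1.4 kcal/mol, the move of this pair's gap lies within the 1.4 kcal/mol that eight of ten keep; and the order stands: the lower barrier is the trifluoromethyl member's at B3LYP-D3(BJ)/def2-SVP and at B3LYP-D3(BJ)/def2-TZVP.

How often such an estimate holds was counted on some computed cases of the class; for further cases it may hold less often.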